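Where between the two structures on our board does the top of the barrier stand? We have drawn them like this: `C[C:3]1(C)[O:8][CH:7]=[C:2]1c1c(F)c(F)c(F)c(F)c1F>>C[C:3](C)=[C:2](c1c(F)c(F)c(F)c(F)c1F)[CH:7]=[O:8]`. As drawn, from left to right, this step is a four-electron ring opening of a 2H-oxete.

Let us read the left-hand side slowly. The molecule holds a four-membered ring. Walking round it, O8 is bonded to C3 and to C7, C7 is joined to C2 by a double bond, and C2 is bonded back to C3. Two methyl groups sit on C3, the pentafluorophenyl ring sits on C2, and C7 carries one hydrogen. On the right-hand side the ring is gone, and we have an open chain with the same substituents. Only one bond breaks as drawn, O8-C3, and no bond forms between atoms that were apart. The others rearrange around it: C7-C2 drops to a single bond, C2-C3 rises to a double bond, and O8-C7 rises to a double bond.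

That leaves us with some open questions. How long is the breaking bond at the top? How much of the bonding in the other three has shifted by then? Which end of the breaking bond gathers electrons? One convention for the board: charges are IAO charges and bond orders are Wiberg bond orders in the IAO basis.

Start with the stretch. The optimised structures have O8-C3 at 1.50 Å at the reactant end of the path, and then O8-C3 at 2.11 Å at the transition state. At that geometry the ring holds O8-C3 with a bond order of 0.38. O8-C3 stands at 61% of its change in bond order.

Now we turn to the three bonds around it, the ones that redistribute the electrons. The calculation has O8-C7 with a bond order of 1.46, C2-C3 with a bond order of 1.14 and C7-C2 with a bond order of 1.38.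

What about the two ends of the breaking bond? The oxygen end carries -0.36 e on O8 at the reactant end of the path, and then -0.45 e on O8 at the transition state. The carbon end carries 0.26 e on C3 at the reactant end of the path, and then 0.29 e on C3 at the transition state.

So we return to our opening question, the place of the top between the two structures. The transition state is late. Is there any intermediate stop along the way? The path has a single stage.

Only now do we ask about energy. What follows is electronic energy at B3LYP-D3(BJ)/def2-SVP in the gas phase wherever nothing else is named, with each barrier counted from the reactant at its lowest located minimum. How high is the climb from the ring? It comes out as a 23.9 kcal/mol barrier in electronic energy above the reactant at its lowest located minimum at B3LYP-D3(BJ)/def2-SVP in the gas phase. And where does the step end, once the open chain has relaxed? The calculation closes the step with a reaction energy in electronic energy between the separate, relaxed molecules of the two sides at B3LYP-D3(BJ)/def2-SVP in the gas phase that comes to -17.4 kcal/mol.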